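`O=c1o[c:8](-c2ccccc2)[cH:9][cH:3][cH:7]1.CS[C:4]#[CH:1]>>CS[C:4]1=[CH:1][C@H:7]2C(=O)O[C@:8]1(c1ccccc1)[CH:9]=[CH:3]2`

`O=c1o[c:8](-c2ccccc2)[cH:9][cH:3][cH:7]1.[CH:1]#[CH:4]>>O=C1O[C@@:8]2(c3ccccc3)[CH:9]=[CH:3][C@@H:7]1[CH:1]=[CH:4]2`

The pair shown is made of two reactions of a single class: from left to right as drawn, a Diels-Alder reaction of a 2-pyrone with an alkyne each time.

Both the methylthio member and the hydrogen member have the same pyrone on the left-hand side: a six-membered ring of five carbons and one oxygen, with a carbonyl group on the carbon next to that oxygen. Going round the ring from the oxygen to the carbonyl carbon, the atoms are C8, C9, C3 and C7, and a phenyl group stands on C8. The second molecule on the left-hand side is an alkyne, with its triple bond between C1 and C4. Each right-hand side is a single bicyclic molecule. In both members two bonds form, C7-C1 and C8-C4, and none breaks. C7 and C8 are now joined by three bridges of two atoms each: C1 and C4, C3 and C9, and the carbonyl carbon with the ring oxygen. C1-C4 is triple on the left-hand side and double on the right-hand side. C3-C9 rises to a double bond, and C7-C3 and C9-C8 each drop to a single bond. The one group that changes stands on C4: the methylthio member has a methylthio group there, bonded through its sulfur, and the hydrogen member has a hydrogen. On the left-hand side this group sits directly on an alkyne carbon whose bonds change. On the right-hand side it is still on C4, which now holds the new bond C8-C4 and the double bond to C1.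

Lower means more negative or less positive, and a lower member is named only where the two differ by more than 1.0 kcal/mol; gas phase and electronic energy are common to the four reaction energies; either member's reaction energy is a difference between the separate, relaxed molecules of the two sides: right-hand side less left-hand side; the same structures, those optimised at B3LYP-D3(BJ)/def2-SVP, are used at both levels.

For the reaction energy at M06-2X/def2-TZVP the calculation returns -32.5 kcal/mol for the methylthio member and -31.8 kcal/mol for the hydrogen member; neither is named as the lower, since 0.7 kcal/mol is too close to call.

Taken at ωB97M-V/def2-TZVP, the reaction energy is -38.1 kcal/mol in the methylthio member's case and -36.6 kcal/mol in the hydrogen member's; the difference comes to 1.5 kcal/mol, and the lower value belongs to the methylthio member.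

Subtracting the methylthio member's reaction energy from the hydrogen member's gives the energy of a formal exchange: the hydrogen member's reaction forwards, the methylthio member's backwards.

Between M06-2X/def2-TZVP and ωB97M-V/def2-TZVP the shifts in reaction energy are -5.6 kcal/mol for the methylthio member, -4.8 kcal/mol for the hydrogen member; with its sign, the difference is +0.7 kcal/mol before and +1.5 kcal/mol after the change, 0.8 kcal/mol apart.

For 533 pairs from 315 reactions of the class, one reaction energy shifts by 4.8 kcal/mol and a pair's difference by 0.5 kcal/mol (median sizes); in eight pairs out of ten the difference changes by 0.8 kcal/mol at most; for the 421 pairs that can be ranked at M06-2X/def2-TZVP, the ranking at ωB97M-V/def2-TZVP is the same in 389, reversed in none and too close to call in 32; this pair was itself counted.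

For a pair of the class that was not counted, take the difference as it stands at M06-2X/def2-TZVP and use that value at ωB97M-V/def2-TZVP: eight pairs out of ten stay within 0.8 kcal/mol; the ranking is kept in 389 of 421 ranked pairs; the 0.5 kcal/mol of a difference compares with 4.8 kcal/mol for a reaction energy on its own: at least double; the accuracy of either level is not what these counts test.

For this pair the rule is off by 0.8 kcal/mol, a miss within the 0.8 kcal/mol that covers eight pairs in ten; the call is too close at M06-2X/def2-TZVP; at ωB97M-V/def2-TZVP the lower reaction energy belongs to the methylthio member.

How often such an estimate holds was counted on some computed cases of the class; for further cases it may hold less often.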